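I begin with what sits on the reacting atoms, reading it off the drawing: `COC(OC)[C:4]#[N+:1][S-:2].C[C:6]#[C:8]C(F)(F)F>>COC(OC)[c:4]1[n:1][s:2][c:6](C)[c:8]1C(F)(F)F`. As drawn, from left to right, this step is a 1,3-dipolar cycloaddition of a nitrile sulfide to an alkyne.

Take the nitrile sulfide, `COC([C:4]#[N+:1][S-:2])OC`, from its sulfur end. S2 is the terminal atom and carries the negative formal charge. It is bonded to N1, which carries the positive formal charge and has no group of its own. N1 is triple-bonded to C4. The one substituent in this chain stands on C4: a dimethoxymethyl group, meaning a carbon with one hydrogen and two methoxy groups. Its two oxygens are therefore attached to the atom next to C4, and neither is on C4 itself.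

The alkyne, `C[C:6]#[C:8]C(F)(F)F`, has a different group at each end. C6 bears a methyl group and C8 bears a trifluoromethyl group. Neither alkyne carbon has a hydrogen. The three fluorines sit on the carbon next to C8, and the three methyl hydrogens sit on the carbon next to C6.

The two ends of the alkyne differ, so the drawing has to say which end goes where, and the labels settle it. C4-C8 forms, joining the carbon that bears the dimethoxymethyl group to the carbon that bears the trifluoromethyl group. S2-C6 forms, joining the terminal sulfur to the carbon that bears the methyl group. Two bonds form and none breaks. C4-N1 and C8-C6 stay in place with a change of order: each is drawn triple in its reactant and as a ring bond in the product. The nitrogen-sulfur link is present on both sides.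

The product, `COC(OC)[c:4]1[n:1][s:2][c:6](C)[c:8]1C(F)(F)F`, is a ring of five atoms: one nitrogen, one sulfur and three carbons. It is drawn with no formal charges. Going round it, the order is C4, N1, S2, C6, C8 and back to C4. The dimethoxymethyl group remains on C4 and the trifluoromethyl group on C8, so these two groups stand on neighbouring ring carbons. The methyl group remains on C6, the ring carbon bonded to S2.

A bond's progress is the share made of its change in Wiberg bond order from end to end of the path; the energies, electronic, in the gas phase, at B3LYP-D3(BJ)/def2-SVP, count from the complex of the two partners. This step's barrier is 12.7 kcal/mol and its reaction energy -75.2 kcal/mol. The saddle point has C4-C8 at 2.37 Å (bond order 0.20) and S2-C6 at 2.76 Å (bond order 0.22). At the saddle point the two forming bonds have come 17% of their way on the mean; its class, 205 steps computed alike, has a median of 18%, with eight of ten from 16% to 20%: this step lies at the lower edge of that span. Halved at the median of their reaction energies, -75.4 kcal/mol, these steps show a median of 17% at the saddle points of the more downhill half and of 19% in the other half: in this class the bonds have come less far at the saddle points of the more downhill steps; this step is of the less downhill half. Three classes, computed alike and ordered by their median reaction energies, each with that median and, behind it, the median of how far the bonds have come at its saddle points: this step's own class, 205 steps: -75.4 kcal/mol, 18%; 162 steps of the kind a [3,3]-sigmatropic rearrangement of an allylic cyanate or thiocyanate to an isocyanate or isothiocyanate: -29.8 kcal/mol, 38%; 67 steps of the kind a [1,7]-sigmatropic hydrogen shift: -3.7 kcal/mol, 49%. This step's reaction energy is better taken from ωB97M-V/def2-TZVP, which on the same geometries gives -83.3 kcal/mol. At ωB97M-V/def2-TZVP the median reaction energy for this step's class would be about -83 kcal/mol in place of -75.4 kcal/mol.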